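`C[C:3](C)([S@+:8](c1ccc(Br)cc1)[CH2-:1])[CH3:2]`

Which bonds change in this sulfonium ylide, and what becomes of its barrier from one kind of calculation to another?

Start at the sulfur. S8 carries a formal positive charge and three carbon groups: the methylene carbon C1 with a formal negative charge, a phenyl ring with bromine para to the sulfur, and a tert-butyl group joined through its quaternary carbon C3. Besides S8, C3 bears two methyl groups and C2, a third methyl carbon, and H2 is one of the three hydrogens on C2. The reaction as drawn is `C[C:3](C)([S@+:8](c1ccc(Br)cc1)[CH2-:1])[CH3:2]>>Brc1ccc([S:8][CH3:1])cc1.C[C:3](C)=[CH2:2]`. The step drawn here, read from left to right, is an alpha',beta elimination of a free sulfonium ylide over five centres, the ylide carbon taking the beta hydrogen, giving an alkene and a sulfide. H2 passes from C2 to C1: the H2-C1 bond forms and the H2-C2 bond breaks. The C3-S8 bond breaks in the same step, and C2-C3 rises to a double bond. New are a neutral sulfide, in which C1 is a methyl group on S8, and an alkene with two methyl groups on C3 and a terminal methylene at C2.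

Gas phase, electronic energies, barriers from the reactant at its lowest located minimum; the geometries come from B3LYP-D3(BJ)/def2-SVP. At M06-2X/def2-TZVP this step's barrier is 18.1 kcal/mol, at ωB97M-V/def2-TZVP 19.1 kcal/mol: a move by +1.0 kcal/mol. In its class the 62 steps computed alike have a median move of +1.0 kcal/mol; eight of ten moves range from +0.7 kcal/mol to +1.2 kcal/mol: this step lies inside that span. What carries over to a next step computed alike is the barrier at M06-2X/def2-TZVP plus the class's median, with an allowance of 0.3 kcal/mol, as an estimate of the barrier at ωB97M-V/def2-TZVP: eight of ten or more of the counted steps lay inside. The bare distance between this step's two barriers is 1.0 kcal/mol; adding the median gives 19.1 kcal/mol and leaves 0.0 kcal/mol: within the allowance. This step belongs to the 62 steps counted.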